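Take this step and read it with me: `O=C[C:7]([CH:5]=[CH2:3])=[CH2:8].c1csc([CH:6]=[O:1])c1>>O=C[C:7]1=[CH:5][CH2:3][C@@H:6](c2cccs2)[O:1][CH2:8]1`. The step drawn here, read from left to right, is a hetero-Diels-Alder reaction of a diene with a heterodienophile. Which bonds have to be made? C3-C6 forms, and C8-O1 forms. Which have to be broken? None is lost outright, and the other four changes are changes of order. C3-C5 drops to a single bond, C7-C8 drops to a single bond, C6-O1 drops to a single bond, and C5-C7 rises to a double bond.

Now, what are the two molecules? The diene is `[CH2:3]=[CH:5][C:7](=[CH2:8])C=O`, a chain of four carbons running C3, C5, C7, C8. You can see double bonds at C3-C5 and C7-C8, joined through the single bond C5-C7. C3 and C8 are both methylene ends. C5 bears one hydrogen, and C7 bears an aldehyde group. The heterodienophile is `[O:1]=[CH:6]c1cccs1`, an aldehyde in its own right. Its carbon, C6, bears a hydrogen and a thiophene ring, attached through the ring carbon next to sulfur, and its oxygen, O1, bears nothing further.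

Which end meets which atom? C3 meets C6, and C8 meets O1.

And what is new in the product, `O=C[C:7]1=[CH:5][CH2:3][C@@H:6](c2cccs2)[O:1][CH2:8]1`? It has a six-membered ring of five carbons and one oxygen. C3 and C8 are now methylene groups of that ring, O1 is the ring oxygen, and C6 keeps its hydrogen and its thiophene ring as a stereocentre, drawn as one configuration. The ring double bond runs from C5, bearing its hydrogen, to C7, bearing its aldehyde group.

The geometries come from B3LYP-D3(BJ)/def2-SVP; the barriers, electronic energies in the gas phase, count from the separated molecules. This step's numbers are for its exo transition state. At M06-2X/def2-TZVP this step's barrier is 23.3 kcal/mol, at ωB97M-V/def2-TZVP 24.9 kcal/mol: a move by +1.6 kcal/mol. That move has a median of -0.2 kcal/mol in its class (638 steps computed alike) and runs from -1.2 kcal/mol to +0.8 kcal/mol in eight of ten: this step lies over the upper end of that span. A small median move, -0.2 kcal/mol: on a next step of this class computed alike allow for 1.0 kcal/mol around the barrier at M06-2X/def2-TZVP with the median added: so near the sum came to the barrier at ωB97M-V/def2-TZVP in eight of ten or more of these steps. On this step itself 23.3 kcal/mol with the median added gives 23.1 kcal/mol, 1.8 kcal/mol from the 24.9 kcal/mol at ωB97M-V/def2-TZVP: outside that allowance.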